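Good morning, everyone. Begin at the reactant end of the path, before any bond has started to change, and keep the whole step in front of you: `C[O:7][C:2][CH2:4]c1ccc(C(F)(F)F)cc1>>C[O:7]/[CH:2]=[CH:4]\c1ccc(C(F)(F)F)cc1`.

As drawn, from left to right, this step is a 1,2-shift of hydrogen in a singlet carbene.

What do you see on the left? Look at C2, the carbene carbon. It has two neighbours, O7 and C4, and it carries no hydrogen. What sits on O7? A methyl group, and that makes the substituent on C2 a methoxy group. Now go to the other neighbour. What does C4 bear? It is a methylene carbon with two hydrogens, one of which we will call H4, and it also holds a phenyl ring. That ring has six carbons, and it bears a trifluoromethyl group at the position opposite its bond to C4. So the reacting atoms are three: the hydrogen H4, the carbene carbon C2 with its methoxy group, and C4 with its substituted phenyl ring.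

What stands on the right? An enol ether, with a carbon-carbon double bond between the same two carbons. C2 now bears three groups: the methoxy group, C4 and the former H4. C4 keeps its phenyl ring and its unnamed hydrogen, and H4 is gone from it.

Which bonds have to change to get from the left side to the right? You can read that off the two structures. H4-C4 breaks. H4-C2 forms. C4-C2 rises to a double bond. That gives one bond formed and one broken, with a single hydrogen travelling between two neighbouring carbons, all in the same step. And what of the groups around them? The methyl group on O7, the phenyl ring and the trifluoromethyl group are bonded on the right as they are on the left. Read along the path, then, the step begins with H4 on C4 and a bare C2, and it ends with the former H4 on C2 and a double bond to C4.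

Energies are electronic, at B3LYP-D3(BJ)/def2-SVP in the gas phase, counted from the minimum at the reactant end of the path; how far a bond has come means the share made of its change in Wiberg bond order between the path's two ends. This step's barrier is 23.0 kcal/mol and its reaction energy -50.9 kcal/mol. The saddle point has H4-C2 at 1.32 Å (bond order 0.44) and H4-C4 at 1.33 Å (bond order 0.46). There the two forming and breaking bonds have come 48% of their way on the mean; in its class, 74 steps computed alike, the median is 48% and eight of ten lie between 38% and 52%: this step lies inside that span. Cut in two at their median reaction energy, -53.6 kcal/mol, these steps part so: the more downhill half has its saddle points at a median of 44%, the other half at 51%: in this class the bonds have come less far at the saddle points of the more downhill steps; this step is of the less downhill half. Its class beside two others computed alike, in the order of their median reaction energies; each gives that median and the median of how far the bonds have come at the saddle points: this step's class, 74 steps: -53.6 kcal/mol, 48%; a transfer of two hydrogens from an amine borane to a carbonyl group, 148 steps: -16.1 kcal/mol, 38%; a retro-Diels-Alder loss of an alkene from a bicyclooctadiene to an arene, 108 steps: -5.2 kcal/mol, 51%. Eight of ten or more of the steps of this step's class keep within 10 points of its median; allow for as much on a next step of the class; less far the more downhill that next step is.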